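Start with what's drawn. The diene is `C[C:1]([CH:6]=[CH2:5])=[CH2:8]`: a methyl group on C1, a hydrogen on C6, and two methylene ends. C8 is bonded to the methyl-bearing C1, and C5 is bonded to C6. The dienophile is the imine `C/[N:2]=[CH:3]/C1CC1`: N2 carries a methyl group, and C3 carries a cyclopropyl group and a hydrogen. Neither partner has two matching ends, and that is what creates the fork.

There are two ways to join them. In the para orientation C5 bonds to C3 and C8 bonds to N2: `C[C:1]([CH:6]=[CH2:5])=[CH2:8].C/[N:2]=[CH:3]/C1CC1>>C[C:1]1=[CH:6][CH2:5][C@H:3](C2CC2)[N:2](C)[CH2:8]1`. In the meta orientation C8 bonds to C3 and C5 bonds to N2: `C[C:1]([CH:6]=[CH2:5])=[CH2:8].C/[N:2]=[CH:3]/C1CC1>>C[C:1]1=[CH:6][CH2:5][N:2](C)[C@@H:3](C2CC2)[CH2:8]1`. Either way two bonds form, C1-C6 rises to a double bond, and C3-N2, C5-C6 and C1-C8 each drop to a single bond. Each orientation comes in an endo and an exo form, named by the cyclopropyl group, and at every transition state the reacting atoms form a ring of six atoms. That makes four paths: endo para, exo meta, exo para and endo meta.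

The forecaster reasoned that the methyl on C1 would push electron density toward C8. It expected C8 to be the most nucleophilic site of the diene and C3 the more electrophilic atom of the imine. The forecaster argued that pairing C8 with C3 would be the better match, and that both para paths would lie above their meta counterparts. The forecaster assumed that group size alone would decide endo against exo. It reasoned that the cyclopropyl group would take up more room than the methyl on N2, and that exo should lie lower in each orientation. The forecaster thought that the cyclopropyl group would come close to the methyl on C1 in the endo meta path, and that this path should lie above exo para. The forecaster expected that the barriers would rise from exo meta through exo para and endo meta to endo para.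

Unless the sentence names something else, read every energy as electronic energy at ωB97M-V/def2-TZVP on geometries from B3LYP-D3(BJ)/def2-SVP in the gas phase and every barrier as measured from the separated molecules. On the four barriers, the blind forecast that the barriers would rise in the order the exo meta path, the exo para path, the endo meta path and the endo para path holds as far as the calculation tells them apart: in rising order of the barrier in electronic energy above the separated molecules at ωB97M-V/def2-TZVP//B3LYP-D3(BJ)/def2-SVP in the gas phase: the exo meta path, 25.9 kcal/mol; the exo para path, 27.2 kcal/mol, and the endo meta path, 27.9 kcal/mol, about the same; the endo para path, 30.0 kcal/mol.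

Next, the saddle points, path by path. By bond order is meant the Wiberg bond order in the IAO basis, at B3LYP-D3(BJ)/def2-SVP.

In the calculation the endo para path shows 2.22 Å for C5-C3 and 2.04 Å for C8-N2 at the transition state of the endo para path. On this path, C5-C3 has covered 37% of the way to its product bond order, and C8-N2 has covered 44% of the way to its product bond order.

The exo meta path has 2.59 Å for C8-C3 and 1.82 Å for C5-N2 at the transition state of the exo meta path. Here, C8-C3 has covered 23% of the way to its product bond order, and C5-N2 has covered 55% of the way to its product bond order.

Exo para comes with 2.52 Å for C5-C3 and 1.86 Å for C8-N2 at the transition state of the exo para path. For this one, C5-C3 has covered 25% of the way to its product bond order, and C8-N2 has covered 53% of the way to its product bond order.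

Endo meta comes with 2.22 Å for C8-C3 and 2.02 Å for C5-N2 at the transition state of the endo meta path. Its bonds: C8-C3 has covered 37% of the way to its product bond order, and C5-N2 has covered 44% of the way to its product bond order.

Now the two exo paths side by side: the barrier in electronic energy above the separated molecules at ωB97M-V/def2-TZVP//B3LYP-D3(BJ)/def2-SVP in the gas phase of the exo para path lies 1.3 kcal/mol above that of the exo meta path. The exo meta path is favoured over the exo para path, of the paths computed. For the endo paths, taken from the same reference, the barrier in electronic energy above the separated molecules at ωB97M-V/def2-TZVP//B3LYP-D3(BJ)/def2-SVP in the gas phase of the endo meta path lies 2.0 kcal/mol above that of the exo meta path. Likewise, the barrier in electronic energy above the separated molecules at ωB97M-V/def2-TZVP//B3LYP-D3(BJ)/def2-SVP in the gas phase of the endo para path lies 4.1 kcal/mol above that of the exo meta path.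

What separates the saddle points? Which new bond has come further on the exo paths? At the transition state of the exo meta path, C8-C3 is less advanced than C5-N2, and C8-N2 is further along than C5-C3 at the transition state of the exo para path.

Where on the path does each saddle point lie? The transition state of the endo para path is central, and the transition state of the exo meta path is early. The transition state of the exo para path is early, and the transition state of the endo meta path is central.

And how do the two sides of the reaction compare overall? In rising order of the reaction energy in electronic energy between the separate, relaxed molecules of the two sides at ωB97M-V/def2-TZVP//B3LYP-D3(BJ)/def2-SVP in the gas phase: the endo meta path, -33.1 kcal/mol, and the exo meta path, -33.1 kcal/mol, and the endo para path, -33.0 kcal/mol, and the exo para path, -33.0 kcal/mol, about the same.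

One last check for my later self: the barriers from the energies of the geometry optimisations themselves. The endo para path comes to a 23.6 kcal/mol barrier in electronic energy above the separated molecules at B3LYP-D3(BJ)/def2-SVP in the gas phase on the endo para path. Exo meta has a 20.0 kcal/mol barrier in electronic energy above the separated molecules at B3LYP-D3(BJ)/def2-SVP in the gas phase on the exo meta path. Exo para shows a 20.8 kcal/mol barrier in electronic energy above the separated molecules at B3LYP-D3(BJ)/def2-SVP in the gas phase on the exo para path. Endo meta has a 21.9 kcal/mol barrier in electronic energy above the separated molecules at B3LYP-D3(BJ)/def2-SVP in the gas phase on the endo meta path.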